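The forecaster could see the two reactants, `C=[C:4](C)[O:1]O` and `C[C:7](=O)[NH2:9]`, the two products, `C[C:7](=O)[O:1]O` and `C=[C:4](C)[NH2:9]`, and the list of bonds that change. It could see no geometry of the saddle point, no energy and no bond order. The drawn structures say this much. In the reactants O1 of the hydroperoxy group is bonded to C4, a carbon of the alkene that also carries a methyl group, and N9 of the amino group is bonded to the acyl carbon C7. In the products the two groups have changed places. N9-C4 forms and C7-O1 forms, while C4-O1 breaks and C7-N9 breaks. No bond to hydrogen is among the four. The reacting atoms C4, O1, C7 and N9 form a ring of four atoms at the transition state.

From these structures the forecaster reasoned that two bonds to unsaturated carbons would have to be stretched within that small ring. It reasoned that no hydrogen is transferred, so that nothing could relay charge. The forecaster argued that the bond between C7 and N9 should have partial double-bond character, and that this would have to be given up as N9 offers its lone pair to C4. In the forecaster's view C4 would be a poor electrophile, and O1 would be a weak nucleophile while bound to carbon. The forecaster concluded that the barrier should be of the size usual for forced four-centre exchanges between closed-shell molecules. On the geometry, the forecaster pictured C7 taking up O1 in a near-tetrahedral arrangement while N9 would remain partly attached. It expected a fairly well formed C7-O1 and a stretched C7-N9. The forecaster judged that both bonds at C7 would be partial to a like extent, and that the position of the transition state should therefore be called central.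

The RGD1 data set reports no path followed from this saddle point at a DFT level; it assigned the saddle point to this reaction with a trained classifier. The saddle point and the energies are the set's: electronic energies at B3LYP-D3/TZVP in the gas phase, each side as the set optimised it, each molecule on its own. Ours, at B3LYP-D3(BJ)/def2-SVP on the set's geometries, are the bond orders (Wiberg, IAO basis) and the IAO charges.

The geometry at C7 comes before the energies. The optimised saddle point has C7-O1 at 2.01 Å at the transition state. For this contact, the forecast of 1.65 Å for C7-O1 was 0.36 Å too short. The bond that C7 gives up appears with C7-N9 at 1.49 Å. The forecast of 1.60 Å for C7-N9 was 0.11 Å too long, which counts as a hit. The other two sides of the ring belong to C4, where the structure shows N9-C4 at 1.78 Å and C4-O1 at 1.83 Å.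

Bond orders put the same four bonds on one scale. At C7 the analysis assigns a bond order of 0.28 for C7-O1 and a bond order of 0.89 for C7-N9; at C4 it assigns a bond order of 0.58 for N9-C4 and a bond order of 0.48 for C4-O1. Expressed as shares of each bond's change, C7-O1 stands at 25% of its change in bond order, and C7-N9 stands at 26% of its change in bond order. On the C4 side, N9-C4 stands at 51% of its change in bond order, and C4-O1 stands at 53% of its change in bond order. Between the two forming bonds, at the transition state, C7-O1 is less advanced than N9-C4; between the two breaking bonds, at the transition state, C7-N9 is less advanced than C4-O1. Over the whole ring, on average the four forming and breaking bonds stand at 39% of their change in bond order at the transition state. As to where the saddle point stands between the two sides, the blind forecast that the transition state would be central does not hold: the transition state is early.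

The energies remain. The two sides of the exchange are separated by a reaction energy of -0.9 kcal/mol. The back reaction meets a reverse barrier of 63.6 kcal/mol above the separate products. In the forward direction the calculation gives a barrier above the separate reactants that comes to 62.7 kcal/mol. Against that figure, the blind forecast of 75.0 kcal/mol for the barrier was 12.3 kcal/mol too high.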